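In `COC[C:9]#[N+:7][S-:2].C/[N:5]=[CH:3]/CC(F)(F)F>>COC[C:9]1=[N:7][S:2][N:5](C)[C@H:3]1CC(F)(F)F` two bonds have to form, C9-C3 and S2-N5, and nothing is drawn as breaking. C3-N5 drops to a single bond, and C9-N7, drawn as a triple bond, ends as a double bond. The step drawn here, read from left to right, is a 1,3-dipolar cycloaddition of a nitrile sulfide to an imine. This way round is one of two ways in which these two partners could add; calculation alone does not settle which way such partners take in an experiment. Partner A is `COC[C:9]#[N+:7][S-:2]`, which bears S2, N7 and C9, and partner B is `C/[N:5]=[CH:3]/CC(F)(F)F`, which bears C3 and N5.

What sits at the reacting atoms? C9 carries a methoxymethyl group, N7 bears the formal positive charge and S2 the formal negative one. C3 carries a trifluoroethyl group and N5 a methyl group. The product, `COCC1=NSN(C)[C@H]1CC(F)(F)F`, is a five-membered ring.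

A careful reader wants several things settled before trusting any energy. Is there an intermediate on the way to that ring, or only one saddle point? How close have the reacting atoms come there, and how much bonding do those distances stand for? The path has a single stage. The optimised saddle point has C9-C3 at 2.10 Å and S2-N5 at 2.59 Å at the transition state. For scale, the other end of the path has a C9-C3 distance of 1.54 Å at the product end of the path and an S2-N5 distance of 1.75 Å.

A distance says nothing directly about bonding, so bond orders are needed as well. Here, by bond order is meant the Wiberg bond order in the IAO basis, by charge the IAO charge, at B3LYP-D3(BJ)/def2-SVP. C9-C3 stands at 38% of its change in bond order at the transition state, and S2-N5 stands at 30% of its change in bond order. The two forming bonds have made 34% of their change in bond order on average, and this is an early transition state. The forming bonds show a synchronicity of 0.88 at the transition state. The two drawn multiple bonds stand at C9-N7 with a bond order of 2.08 at the transition state and C3-N5 with a bond order of 1.58.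

Does charge move at the ends of the new sulfur-nitrogen link? S2 enters with the formal negative charge, and the calculation has S2 with a charge of -0.10 e at the reactant end of the path and S2 with a charge of 0.13 e at the transition state. The other end of that bond shows N5 with a charge of -0.25 e at the reactant end of the path and N5 with a charge of -0.27 e at the transition state.

Only now comes the question of height, and its terms have to be fixed beforehand: unless something else is named, an energy here is an electronic energy at ωB97M-V/def2-TZVP on geometries from B3LYP-D3(BJ)/def2-SVP in the gas phase and a barrier is counted from the separated molecules. The calculation finds a barrier that comes to 15.6 kcal/mol in electronic energy above the separated molecules at ωB97M-V/def2-TZVP//B3LYP-D3(BJ)/def2-SVP in the gas phase.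

What does it cost to bend each partner into shape? The electronic distortion energy of partner B at B3LYP-D3(BJ)/def2-SVP in the gas phase, 9.4 kcal/mol, is smaller than that of partner A, 19.9 kcal/mol. The distorted partners meet with an electronic interaction energy of -20.3 kcal/mol between the two distorted partners at the transition state at B3LYP-D3(BJ)/def2-SVP in the gas phase.

Where does the step end? The path closes with a reaction energy that comes to -38.7 kcal/mol in electronic energy between the separate, relaxed molecules of the two sides at ωB97M-V/def2-TZVP//B3LYP-D3(BJ)/def2-SVP in the gas phase.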